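The bonds to be made and broken stand by their atom labels in the reaction as drawn: `CC[CH:3]=[N+:8]=[N-:7].c1ccc([C:9]#[CH:5])nc1>>CC[C@H:3]1[N:8]=[N:7][CH:5]=[C:9]1c1ccccn1`. The step drawn here, read from left to right, is a 1,3-dipolar cycloaddition of a diazo compound to an alkyne. The diazo compound has a three-carbon chain: C3 is the end carbon of that chain, carrying an ethyl group and one hydrogen, and it is doubly bonded to N8, which bears a formal plus charge. N8 is bonded to the terminal N7, which bears a formal minus charge. The other molecule is a pyridine with an alkyne on the ring carbon next to the ring nitrogen: that ring carbon carries C9, and C9 is triply bonded to C5, which bears one hydrogen. Two bonds form. C3-C9 joins the chain carbon of the diazo compound to the alkyne carbon that bears the pyridine ring. N7-C5 joins the terminal nitrogen to the alkyne carbon that bears the hydrogen. C3-N8 drops to a single bond. C9-C5, a triple bond in the alkyne, is a double bond in the product. The product is a five-membered ring of C3, N8, N7, C5 and C9, with both formal charges gone. C3 is a stereocentre there, with the ethyl group, hydrogen, N8 and C9 around it. The barriers told here are electronic energies, all at B3LYP-D3(BJ)/def2-SVP; barriers are heights above the separated molecules; every structure stays as optimised in the gas phase; a solvent model changes the energy alone. The barrier of this step is 6.6 kcal/mol in the gas phase, 8.3 kcal/mol in a conductor-like polarizable continuum model of toluene: the change of medium shifts the barrier by +1.7 kcal/mol. Looking at all 739 counted steps of this class, eight of ten shifts lie from +0.1 kcal/mol to +1.7 kcal/mol, around a median of +1.0 kcal/mol; this step is one of the counted; it lies at the upper edge of that span. With a further step of the class in view, the barrier in the conductor-like model of toluene is estimated as the one in the gas phase plus 1.0 kcal/mol, plus or minus 0.9 kcal/mol (so far does the span reach from its median); such a margin leaves the continuum model's own error aside; with 0.9 kcal/mol of margin on 1.0 kcal/mol, eight cases of ten share the sign of the shift, while its size runs from +0.1 kcal/mol to +1.7 kcal/mol: which way is settled, how far is not. Worked through for this step, 6.6 kcal/mol plus 1.0 kcal/mol equals 7.6 kcal/mol, beside 8.3 kcal/mol computed in the conductor-like model of toluene, and that leaves 0.7 kcal/mol, inside the margin; had nothing been added, 1.7 kcal/mol would lie between the two.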